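`N#C[C:5]1=[C:3](c2ccc(F)cc2)[C@@H:1]2O[C@H:2]1[CH:7]=[CH:6]2`

Bonds to break or to change in order: C1-C3, C2-C5, C1-C6, C7-C2, C5-C3 and C6-C7, all on this drawing: `N#C[C:5]1=[C:3](c2ccc(F)cc2)[C@@H:1]2O[C@H:2]1[CH:7]=[CH:6]2>>N#C[C:5]#[C:3]c1ccc(F)cc1.o1[cH:1][cH:6][cH:7][cH:2]1`. The step drawn here, read from left to right, is a retro-Diels-Alder loss of an alkyne from a 7-oxanorbornadiene to a furan.

Reactant first, one bicyclic molecule. The carbons C1, C3, C5, C2, C7 and C6 make a six-membered ring, and one oxygen bridges C1 and C2. That bridge gives two five-membered rings, each holding the oxygen, C1 and C2: one has C3 and C5 as its other two atoms, the other has C6 and C7. The drawn double bonds of the skeleton are C5-C3 and C6-C7.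

Now what sits on each reacting atom. C1 carries the oxygen, C3, C6 and one hydrogen. C2 carries the oxygen, C5, C7 and one hydrogen. C5 carries the cyano group and has no hydrogen. C3 carries a para-fluorophenyl group and has no hydrogen; the fluorine stands opposite the ring carbon bonded to C3. C6 and C7 carry one hydrogen each.

Now the changes. C1-C3 breaks. C2-C5 breaks. These are the two breaking bonds, and no bond forms between atoms that are apart in the reactant: every other change lies on a bond already drawn. C1-C6 gains double-bond character, C7-C2 gains double-bond character, C6-C7 drops to a single bond, and C5-C3 rises to a triple bond.

Two molecules stand on the right. One is the furan, whose newly aromatic five-membered ring holds the oxygen, C1, C6, C7 and C2, with one hydrogen on each of those four carbons. The other is the open-chain alkyne, with its new triple bond between C5, bearing the cyano group, and C3, bearing the para-fluorophenyl group.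

B3LYP-D3(BJ)/def2-SVP for energies, geometries and harmonic frequencies alike, an ideal gas at 298.15 K and 1 atm; in this class one molecule passes through the saddle point, and barriers count from the reactant at its lowest located minimum. From electronic to Gibbs free energy a barrier adds three changes: zero-point energy, thermal enthalpy, and entropy times minus the temperature. 33.2 kcal/mol in electronic energy, 29.9 kcal/mol in free energy: a correction of -3.3 kcal/mol. The entropy term alone comes to -1.4 kcal/mol: a single molecule keeps its translation and nearly all its rotation on the way to the saddle point. 196 reactions of the class are counted: their median correction is -3.8 kcal/mol, and four of five run from -4.4 kcal/mol to -3.0 kcal/mol; here it lies inside that range. Taking 3.8 kcal/mol off the electronic barrier of each of these reactions gave the one in free energy to within 0.8 kcal/mol in at least four cases in five: the margin to keep. What the median correction gives here, 29.4 kcal/mol, misses the computed 29.9 kcal/mol by 0.5 kcal/mol: inside the margin.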